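`CC(=O)/[CH:5]=[N+:1](/C)[O-:3].O=[N+]([O-])[CH:2]=[CH2:8]`

Two bonds have to be made here, C5-C8 and O3-C2, and you read them off this reaction: `CC(=O)/[CH:5]=[N+:1](/C)[O-:3].O=[N+]([O-])[CH:2]=[CH2:8]>>CC(=O)[C@H:5]1[N:1](C)[O:3][C@H:2]([N+](=O)[O-])[CH2:8]1`. The step drawn here, read from left to right, is a 1,3-dipolar cycloaddition of a nitrone to an alkene. What is the molecule on the left? It is the nitrone: C5 carries one hydrogen and an acetyl group and is double-bonded to N1. N1 also carries a methyl group and O3; it bears the positive formal charge, and O3 bears the negative one. And its partner? The alkene is nitroethene: C2 carries the nitro group and one hydrogen, and C8 is the methylene end of the double bond. What changes at the drawn bonds? C5-N1 drops to a single bond, and C8-C2 drops to a single bond. The carbon of the nitrone is now joined to the methylene end, and the oxygen of the nitrone to the carbon with the nitro group. Which atoms make up the ring of the product? You go from N1 to O3, C2, C8 and C5, and back to N1. In that product N1 and O3 carry no formal charge, and C5 and C2 are stereocentres, each drawn with a defined configuration. The barriers told here are electronic energies, all at B3LYP-D3(BJ)/def2-SVP; as its zero a barrier has the separated molecules; nothing was optimised in a solvent model: the gas-phase geometries are kept, and the energy in such a model is computed on them as they are. For this step the calculation gives a barrier of 3.5 kcal/mol in the gas phase and of 6.0 kcal/mol in a conductor-like polarizable continuum model of acetonitrile: a change of +2.5 kcal/mol. Looking at all 489 counted steps of this class, a median shift of +3.0 kcal/mol is found, and a span of +1.6 kcal/mol to +4.4 kcal/mol for eight of ten; this step is one of the counted; it lies within that span. As for a further step of this class, add 3.0 kcal/mol to the value in the gas phase, and the result estimates that step's barrier in the conductor-like model of acetonitrile; the margin that goes with the estimate is 1.4 kcal/mol, the farthest that the span runs from its median; what the margin covers is the shift's spread among the counted steps, not a model's error. Carried out on this step, the rule gives 3.5 kcal/mol plus 3.0 kcal/mol, that is 6.5 kcal/mol, and the calculation in the conductor-like model of acetonitrile has 6.0 kcal/mol, a distance of 0.5 kcal/mol, inside the margin; had nothing been added, 2.5 kcal/mol would lie between the two.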